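Notes to self on this step: `c1ccc([C:8]#[N+:4][S-:7])cc1.CS(=O)(=O)[C:1](C)=[CH2:5]>>CS(=O)(=O)[C@@:1]1(C)[C:8](c2ccccc2)=[N:4][S:7][CH2:5]1`. On the left, C8 carries a phenyl ring and is drawn with a triple bond to N4, and N4 carries S7, with a formal plus on N4 and a formal minus on S7. In the alkene, C1 carries a methyl group and a methylsulfonyl group, and C5 is a plain methylene end. Partner A is `[S-:7][N+:4]#[C:8]c1ccccc1`, which bears N4, S7 and C8, and partner B is `[CH2:5]=[C:1](C)S(C)(=O)=O`, which bears C1 and C5. The step drawn here, read from left to right, is a 1,3-dipolar cycloaddition of a nitrile sulfide to an alkene.

What has to happen, from the drawing alone: C8-C1 forms and S7-C5 forms. C1-C5 drops to a single bond. C8-N4 is drawn triple on the left and double on the right. The product holds a five-membered ring of sulfur, nitrogen and three carbons. Open questions: what does the saddle point look like, which partner gives electrons, what does the bending cost, how high is the climb, and where does the step end?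

The charges are IAO charges and the bond orders are of Wiberg's kind, in the IAO basis, at B3LYP-D3(BJ)/def2-SVP. Start with the geometry. The optimised structure has lengths of 2.33 Å for C8-C1 and 2.47 Å for S7-C5 at the transition state. At the other end of the path stand C8-C1 at 1.55 Å at the product end of the path and S7-C5 at 1.84 Å. In bond order, the new links show C8-C1 with a bond order of 0.26 at the transition state and S7-C5 with a bond order of 0.39. The bonds already present show C8-N4 with a bond order of 2.17 and C1-C5 with a bond order of 1.53. How far along is that? C8-C1 has made 28% of its change in bond order, and S7-C5 has made 40% of its change in bond order. The two forming bonds have made 34% of their change in bond order on average, and the saddle point is early. The two new bonds come with a synchronicity of 0.82 at the transition state. The path runs in one stage.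

Now, who gives electrons? Partner A has given up 0.15 e of charge at the transition state, and partner B has taken up 0.15 e of charge at the transition state. On the sulfur end, set S7 with a charge of -0.14 e at the reactant end of the path beside S7 with a charge of 0.10 e at the transition state. For the frontier orbitals, the gap from the HOMO of partner B to the LUMO of partner A at B3LYP-D3(BJ)/def2-SVP, 5.8 eV, is larger than the gap from the HOMO of partner A to the LUMO of partner B at B3LYP-D3(BJ)/def2-SVP, 4.8 eV.

Now the energies. Here the level is ωB97M-V/def2-TZVP//B3LYP-D3(BJ)/def2-SVP in the gas phase, energies are told in electronic energy and a barrier is measured from the separated molecules, save where something else is named. What about the bending? The electronic distortion energy of partner B at B3LYP-D3(BJ)/def2-SVP in the gas phase, 12.1 kcal/mol, is smaller than that of partner A, 16.6 kcal/mol. Once bent, the pair has an electronic interaction energy of -29.0 kcal/mol between the two distorted partners at the transition state at B3LYP-D3(BJ)/def2-SVP in the gas phase. For the climb itself, the calculation gives a barrier that comes to 5.8 kcal/mol in electronic energy above the separated molecules at ωB97M-V/def2-TZVP//B3LYP-D3(BJ)/def2-SVP in the gas phase. And for the end of the step, the computed profile has a reaction energy that comes to -50.0 kcal/mol in electronic energy between the separate, relaxed molecules of the two sides at ωB97M-V/def2-TZVP//B3LYP-D3(BJ)/def2-SVP in the gas phase.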